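Question: what is the barrier of the step `CC(C)C[C:6](=[CH2:5])[CH2:4][O:8][C:3](C)=[S:7]>>CC(C)C[C:6]([CH2:5][S:7][C:3](C)=[O:8])=[CH2:4]` in two calculations on one set of geometries, where does this step stand in its class, and what allowance does a next step of the class need?

The bond to be made is S7-C5, and the bond to be broken is O8-C4. As drawn, from left to right, this step is a concerted [3,3] rearrangement of an O-allylic thiono compound to the S-allylic thiolo compound. In the reactant, C3 bears a methyl group, a double bond to S7 and a single bond to O8. O8 is joined to the methylene carbon C4, and C4 to C6. C6 carries an isobutyl group and a double bond to the terminal methylene carbon C5. At the saddle point the reacting atoms form a ring of six atoms, in the chair shape. On the way to the product, C3-O8 rises to a double bond, S7-C3 drops to a single bond, C4-C6 rises to a double bond and C6-C5 drops to a single bond. C3 now bears the methyl group, a carbonyl oxygen and sulfur; C5 is a methylene carbon bearing S7, and C4 is the terminal methylene carbon.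

Geometries from B3LYP-D3(BJ)/def2-SVP; on them electronic energies in the gas phase, barriers from the reactant at its lowest located minimum. At B3LYP-D3(BJ)/def2-SVP this step's barrier is 30.3 kcal/mol, at B3LYP-D3(BJ)/def2-TZVP 28.9 kcal/mol: a move by -1.4 kcal/mol. The class's own record, 201 steps computed alike: a median move of -1.4 kcal/mol, eight of ten from -2.1 kcal/mol to -0.8 kcal/mol: this step lies inside that span. What carries over to a next step computed alike is the barrier at B3LYP-D3(BJ)/def2-SVP plus the class's median, with an allowance of 0.7 kcal/mol, as an estimate of the barrier at B3LYP-D3(BJ)/def2-TZVP: eight of ten or more of the counted steps lay inside. With nothing added this step's barriers at B3LYP-D3(BJ)/def2-SVP and at B3LYP-D3(BJ)/def2-TZVP lie 1.4 kcal/mol apart; the class's median added gives a sum of 28.9 kcal/mol, 0.0 kcal/mol away: within the allowance. The 201 steps counted do not include this step.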